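`N#Cc1cccc([C:2](=[CH:6]/[CH:5]=[CH2:11])/[CH:8]=[CH:1]\[CH3:9])c1`

The two reactants, `C=C/C=C(\C=C/C)c1cccc(C#N)c1` for the 3-cyanophenyl member and `C=C/C=C(\C=C/C)CC` for the ethyl member, carry the same seven-carbon chain and differ in one group on it. In each, a methyl carbon, C9, stands at one end of the chain and a methylene carbon, C11, stands at the other, with C1, C8, C2, C6 and C5 between them. H9 passes from C9 to C11: H9-C9 breaks and H9-C11 forms. Along the chain, C9-C1, C8-C2 and C6-C5 rise to a double bond, while C1-C8, C2-C6 and C5-C11 drop to a single bond. In each member, reactant and product are drawn as one and the same structure. The group that varies stands on C2, three bonds from C9 and three from C11. It sits on an atom with no bond to H9, yet C2 belongs to two of the bonds whose order changes. In the 3-cyanophenyl group, the cyano group stands meta to the ring carbon bonded to C2.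

The forecaster reasoned that an ethyl group could not extend the conjugated system. From the structures one would expect it to do nothing special for a transition state delocalized along the chain. The forecaster reasoned that a ring on C2 would stabilize the delocalized array of the transition state more than what it mistook for two separate double bonds in the reactant, whose chain is in fact a conjugated triene. The forecaster judged that the meta cyano group would leave the ring acting as a delocalizing group. It expected the 3-cyanophenyl member to have the lower barrier, and it guessed a figure for the gap.

Unless something else is named, an energy here is an electronic energy at ωB97M-V/def2-TZVP on geometries from B3LYP-D3(BJ)/def2-SVP in the gas phase, and a barrier is counted from the reactant at its lowest located minimum. The blind forecast that the 3-cyanophenyl member would have the lower barrier holds: the barrier in electronic energy above the reactant at its lowest located minimum at ωB97M-V/def2-TZVP//B3LYP-D3(BJ)/def2-SVP in the gas phase for the 3-cyanophenyl member, 27.2 kcal/mol, is lower than that for the ethyl member, 28.5 kcal/mol. Concerning the size of the difference, the blind forecast of 1.5 kcal/mol for the gap by which the 3-cyanophenyl member would lie below the other, both barriers taken in electronic energy above the reactant at its lowest located minimum at ωB97M-V/def2-TZVP//B3LYP-D3(BJ)/def2-SVP in the gas phase, came out 0.2 kcal/mol too large, which counts as a hit. Stated from one member to the other, the barrier in electronic energy above the reactant at its lowest located minimum at ωB97M-V/def2-TZVP//B3LYP-D3(BJ)/def2-SVP in the gas phase of the 3-cyanophenyl member lies 1.3 kcal/mol below that of the ethyl member.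

Bond orders are Wiberg bond orders in the IAO basis and charges are IAO charges, at B3LYP-D3(BJ)/def2-SVP. How far has H9 travelled between C9 and C11 at each transition state? H9-C11 at the transition state of the 3-cyanophenyl member, 1.37 Å, and H9-C9, 1.37 Å, are about the same, and H9-C9 and H9-C11 are about equally far along at the transition state of the 3-cyanophenyl member. H9-C11 at the transition state of the ethyl member, 1.37 Å, and H9-C9, 1.38 Å, are about the same, and at the transition state of the ethyl member, H9-C9 and H9-C11 are about equally far along. The transition state is central in both members. Across the pair, the two members are about the same in the H9-C11 distance, the H9-C9 distance, the charge on H9, the charge on C9 and the charge on C11, all at the transition state. At the end of the step, the reaction energy in electronic energy between the separate, relaxed molecules of the two sides at ωB97M-V/def2-TZVP//B3LYP-D3(BJ)/def2-SVP in the gas phase for the ethyl member, 0.0 kcal/mol, and that for the 3-cyanophenyl member, 0.0 kcal/mol, are about the same. Finally, the barrier in electronic energy above the reactant at its lowest located minimum at B3LYP-D3(BJ)/def2-SVP in the gas phase for the ethyl member, 20.9 kcal/mol, and that for the 3-cyanophenyl member, 20.8 kcal/mol, are about the same.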